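`CC(C)(c1cccc(Cl)c1)[C:5]#[CH:2].C[S:9][OH:8]>>CC(C)(c1cccc(Cl)c1)/[CH:5]=[CH:2]/[S@:9](C)=[O:8]`

`COC(=O)CC(C)(C)[C:5]#[CH:2].C[S:9][OH:8]>>COC(=O)CC(C)(C)/[CH:5]=[CH:2]/[S@@:9](C)=[O:8]`

The two reactions shown share their class: either one, taken from left to right as drawn, is a syn addition of a sulfenic acid to an alkyne over five centres, giving the vinyl sulfoxide.

The 3-chlorophenyl member and the (methoxycarbonyl)methyl member have the same sulfenic acid on the left-hand side: sulfur S9 bears a methyl group and is bonded to oxygen O8, and O8 bears the hydrogen H8. Its partner in each member is a terminal alkyne, with a hydrogen on C2, the triple bond C5-C2, and a quaternary carbon on C5. That carbon bears two methyl groups and the one group that differs between the members. The right-hand side of each member is a single molecule, the vinyl sulfoxide, in which S9 bears the methyl group, O8 and C2. The right-hand side has two bonds that the left-hand side lacks, C5-H8 and C2-S9, and the bond O8-H8 is gone. C5-C2 is drawn as a triple bond on the left and a double bond on the right; the sulfur-oxygen bond is drawn as a single bond on the left and a double bond on the right. The changed group is a benzene ring with chlorine at its meta position in the 3-chlorophenyl member, and a methylene carrying a methyl ester in the (methoxycarbonyl)methyl member. On each side it stands on the quaternary carbon bonded to C5, two bonds from C5 and three from C2.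

Reaction energies are ranked with their signs, the more negative being the lower, and not ranked at 1.0 kcal/mol or less apart; the structures of reactants and products were optimised once, in the gas phase, and both media use them; right-hand side less left-hand side, taken between the separate, relaxed molecules of the two sides: that is either member's reaction energy; the level B3LYP-D3(BJ)/def2-SVP and electronic energy are common to the four reaction energies.

Taken in the gas phase, the reaction energy is -26.5 kcal/mol in the 3-chlorophenyl member's case and -28.5 kcal/mol in the (methoxycarbonyl)methyl member's; the two differ by 2.0 kcal/mol, with the (methoxycarbonyl)methyl member the lower.

In a conductor-like polarizable continuum model of toluene, -26.5 kcal/mol is computed as the reaction energy of the 3-chlorophenyl member, -27.4 kcal/mol as that of the (methoxycarbonyl)methyl member; with a difference of 0.9 kcal/mol no lower member is named.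

The difference, the (methoxycarbonyl)methyl member's reaction energy less the 3-chlorophenyl member's, is what a formal exchange would cost or give: the (methoxycarbonyl)methyl member's reaction forwards together with the 3-chlorophenyl member's backwards.

As the medium changes, the 3-chlorophenyl member's reaction energy shifts by 0.0 kcal/mol, the (methoxycarbonyl)methyl member's by +1.1 kcal/mol; that takes the difference from -2.0 kcal/mol to -0.9 kcal/mol: a change of 1.1 kcal/mol.

For this class the count runs over 217 pairs, which draw on 172 reactions: a reaction energy shifts by 0.5 kcal/mol in the median, a difference by 0.3 kcal/mol (sizes only); eight in ten differences change by 0.5 kcal/mol at most; for the 144 pairs that can be ranked in the gas phase, the ranking in the conductor-like model of toluene is the same in 137, reversed in none and too close to call in 7; this pair is part of that count.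

For a pair of the class that was not counted, take the difference as it stands in the gas phase and use that value in the conductor-like model of toluene: eight pairs out of ten stay within 0.5 kcal/mol; the lower member stays the lower in 137 of 144 pairs that can be ranked; one reaction energy alone shifts by 0.5 kcal/mol in the median, more than the 0.3 kcal/mol of a difference but short of double; the accuracy of the continuum model is not what these counts test.

Carried over unchanged, this pair's difference would be off by 1.1 kcal/mol, outside the 0.5 kcal/mol allowed; and a ranking is possible in the gas phase (the (methoxycarbonyl)methyl member lower) but not in the conductor-like model of toluene.

How often such an estimate holds was counted on some computed cases of the class; for further cases it may hold less often.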